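`F/[CH:8]=[CH:2]/[CH:7]=[CH2:4].CC(C)[CH:6]=[O:5]`

A fluorine atom sits on C8, one terminal carbon of the diene `F/[CH:8]=[CH:2]/[CH:7]=[CH2:4]`, and the opposite terminus, C4, is an unsubstituted methylene end. The four carbons of the chain run in the order C8, C2, C7, C4, with a double bond at each end of the chain and a single bond in the middle. The inner carbons C2 and C7 each carry one hydrogen, and the fluorine atom and C7 are drawn trans across the double bond at C8. The partner `CC(C)[CH:6]=[O:5]` is an aliphatic aldehyde: its carbonyl carbon C6 carries one hydrogen and an isopropyl group, and its carbonyl oxygen is O5. The isopropyl group thus stands directly on a reacting atom, as the fluorine atom does on the diene.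

The aldehyde adds across the two ends of the diene. A new bond C4-C6 forms between the methylene end and the carbonyl carbon, and a new bond C8-O5 forms between the fluorine-bearing carbon and the carbonyl oxygen. In the same step, C6-O5 drops to a single bond, C4-C7 and C2-C8 each drop to a single bond, and C7-C2 rises to a double bond. Two bonds form and none breaks.

The product `CC(C)[C@@H:6]1[CH2:4][CH:7]=[CH:2][C@@H:8](F)[O:5]1` is a dihydropyran, a six-membered ring of five carbons and one oxygen. Read round the ring, the atoms are O5, C8, C2, C7, C4 and C6. The fluorine atom stays on C8 and the isopropyl group stays on C6, so both substituted carbons flank the ring oxygen, and each is drawn as a stereocentre bearing one hydrogen. C4 is now a ring methylene group, and the one ring double bond lies between the two inner carbons of the former diene.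

This reaction's class has a card, which rests on 36 reactions of our own computing; each is, as drawn, a hetero-Diels-Alder reaction of a diene with a heterodienophile, and has a path that joins its two ends; all of them are computed here along the path that takes the exo approach, and pair butadiene or a 1-substituted open-chain diene with an aliphatic aldehyde. A barrier counts from the separated molecules; all energies are electronic, at ωB97M-V/def2-TZVP//B3LYP-D3(BJ)/def2-SVP in the gas phase. Eight of ten barriers of the card lie between 21.1 kcal/mol and 30.8 kcal/mol; the median is 27.4 kcal/mol. With each member left out in turn, the median of the others misses its barrier by 2.8 kcal/mol on the mean and comes within two kcal/mol for 50% of them. Made without this reaction, the estimate is 27.5 kcal/mol. The calculation gives a barrier of 24.2 kcal/mol. Among the card's barriers this one lies inside the span that holds eight of ten. The estimate missed by 3.3 kcal/mol, too high; that is about as large as the card's mean error of 2.8 kcal/mol. At the saddle point, for C4-C6 the card's middle eight tenths run from 2.00 Å to 2.19 Å, the card's estimate is 2.08 Å, the calculated length 2.06 Å; for C8-O5 the card's middle eight tenths run from 1.87 Å to 2.05 Å, the card's estimate is 1.97 Å, the calculated length 2.03 Å. Judged by how far the bond changes have come, the transition state is early.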